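Two bonds have to be made in `C[C:8](N)=[C:1](C)C.C[C:2](N)=[O:4]>>C[C:2]1(N)[O:4][C:8](C)(N)[C:1]1(C)C`: C2-C1 and O4-C8, while the double bonds C8-C1 and C2-O4 each drop to a single bond and no bond breaks. The class of this step gathers steps that start from two molecules, drawn from a public data set and recomputed alike, in each of which, as here, a carbon-carbon bond forms, a carbon-oxygen bond forms, a carbon-carbon double bond becomes a single bond and a carbon-oxygen double bond becomes a single bond. For the class it counts which bonds change and which of them share an atom, nothing else in the molecules; no member has more than 10 non-hydrogen atoms.

The alkene `C[C:1](C)=[C:8](C)N` has four substituents on its double bond: C8 carries a methyl group and an amino group, C1 carries two methyl groups, and neither alkene carbon bears hydrogen. The second molecule, `C[C:2](N)=[O:4]`, is acetamide: C2 is its carbonyl carbon, double-bonded to O4 and bearing a methyl group and an amino group. O4 is bonded to C2 alone. In each molecule the atom with the amino group is one end of the double bond that changes: C8 in the alkene, C2 in the amide. O4 joins the alkene at C8, the carbon with the amino group, and C2 joins it at C1, the carbon with the two methyl groups. All species are neutral as drawn, and the two molecules combine into one with no atom lost. At the saddle point the reacting atoms C1, C2, O4 and C8 form a ring of four atoms. The product `C[C:2]1(N)[O:4][C:8](C)(N)[C:1]1(C)C` is an oxetane, with a saturated ring of one oxygen and three carbons. C2 and C8 each now bear the ring oxygen, a ring carbon, a methyl group and an amino group, and C1 bears two ring carbons and two methyl groups. C2 and C8 are stereocentres, and the drawing assigns a configuration to neither.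

Counted from the separated molecules: electronic energies, gas phase, geometries from B3LYP-D3(BJ)/def2-SVP throughout. -1.9 kcal/mol: by so much this step's barrier moves from B3LYP-D3(BJ)/def2-SVP, 39.1 kcal/mol, to ωB97M-V/def2-TZVP, 37.2 kcal/mol. Eight of ten of the 193 steps of its class computed alike show a move between -0.5 kcal/mol and +3.1 kcal/mol, with a median of +1.0 kcal/mol: this step lies under the lower end of that span. Here the allowance outweighs the class's median move, +1.0 kcal/mol; take the barrier at B3LYP-D3(BJ)/def2-SVP of a next step computed alike and add the median of its class; the barrier at ωB97M-V/def2-TZVP should lie within 2.1 kcal/mol of that: of the steps counted, eight of ten or more bear that out. If nothing is added, this step's barrier at B3LYP-D3(BJ)/def2-SVP is 1.9 kcal/mol off the one at ωB97M-V/def2-TZVP; the class's median added gives a sum of 40.1 kcal/mol, 2.9 kcal/mol away: outside the allowance; on this step the median added makes the miss larger, not smaller. This step belongs to the 193 steps counted.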